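`c1cc([C:6]#[C:1][CH2:2][B:5]2OCCO2)ccn1.[CH2:9]=[O:8]`

Note to self, reading the structures. C6 carries the pyridine ring and is triple-bonded to C1. C1 is joined to the methylene carbon C2, and C2 carries B5. As drawn, B5 has three neighbours: C2 and two oxygens. That boron sits in a five-membered ring, closed by a two-carbon link between the oxygens. The other molecule is formaldehyde: C9 is double-bonded to O8, and O8 has no other neighbour.

Written out, the step is `c1cc([C:6]#[C:1][CH2:2][B:5]2OCCO2)ccn1.[CH2:9]=[O:8]>>c1cc([C:6](=[C:1]=[CH2:2])[CH2:9][O:8][B:5]2OCCO2)ccn1`.

As drawn, from left to right, this step is a propargylboration of an aldehyde, in which the far end of the triple bond takes the carbonyl carbon over a ring of six.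

Now compare the two sides atom by atom. On the right O8 has two neighbours, C9 and B5. C6 keeps the pyridine ring and C1, and it now carries C9 as well. C2 has lost its boron and is a methylene end. The boron ring and the pyridine ring come through unchanged. So C6-C9 forms, B5-O8 forms and C2-B5 breaks: two new bonds, one lost. O8-C9 drops to a single bond, and C1-C2 rises to a double bond. C6, C1 and C2 end up as a chain joined by two double bonds. Going round C6, C1, C2, B5, O8 and C9 gives the ring of six atoms of the transition state.

Three things to work out from here: the height of the path, the place of the transition state on it, and the order in which the bonds change.

Housekeeping: energies are given in electronic energy at B3LYP-D3(BJ)/def2-SVP in the gas phase and a barrier is counted from the complex of the two partners, unless something else is named. Likewise, the bond orders are of Wiberg's kind, in the IAO basis and the charges are IAO charges.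

Take the three bonds C6-C9, B5-O8 and C2-B5 by their atoms: at 2% of the stretch of the path in which the bonds change, the electronic energy at B3LYP-D3(BJ)/def2-SVP in the gas phase is 3.2 kcal/mol above the complex of the two partners, with C6-C9 at 2.92 Å (bond order 0.02), B5-O8 at 2.21 Å (0.16), C2-B5 at 1.60 Å (0.91).

How high is the saddle point? The calculation gives a 9.5 kcal/mol barrier at B3LYP-D3(BJ)/def2-SVP in the gas phase, in electronic energy, above the complex of the two partners. Beside it stands an 11.1 kcal/mol barrier at ωB97M-V/def2-TZVP//B3LYP-D3(BJ)/def2-SVP in the gas phase, in electronic energy, above the complex of the two partners.

Where does the transition state lie? The transition state is reached at 59% of the stretch of the path in which the bonds change. Early or late is judged here by the bond orders: on average the three forming and breaking bonds have come 42% of their way at the transition state (early under 40%, late over 60%), which makes it central; the place on the way, in per cent of the stretch, is a second measure.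

Do the three bonds change together or one after the other? Along the path C6-C9 lags behind B5-O8, and along the path C6-C9 and C2-B5 change together. In numbers, B5-O8 is half changed at 41% of the stretch of the path in which the bonds change, C6-C9 is half changed at 68% of that stretch, and C2-B5 is half changed at 69% of that stretch. The path runs in one stage.

Back to C2 and B5, and to the two forming bonds: at 98% of the stretch of the path in which the bonds change, the electronic energy at B3LYP-D3(BJ)/def2-SVP in the gas phase is 18.4 kcal/mol below the complex of the two partners, with C6-C9 at 1.56 Å (bond order 0.92), B5-O8 at 1.36 Å (1.09), C2-B5 at 2.44 Å (0.08).

The point at 98% of that stretch is not the path's end: its energy stands 19.6 kcal/mol above the minimum at the product end of the path. For the step as a whole, the calculation finds a -38.0 kcal/mol reaction energy at B3LYP-D3(BJ)/def2-SVP in the gas phase, in electronic energy, between the minima at the two ends of the path.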